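What can be read off the structures as drawn? The boron partner is `CO[B:2](OC)[CH2:6]/[CH:5]=[CH:3]/Cl`. Its boron B2 carries two methoxy groups and the methylene carbon C6. C6 is joined to C5, and C5 is doubly bonded to C3, which bears a chlorine. The other partner is `C[CH:7]=[O:8]`, with a methyl group on the carbonyl carbon C7 and the oxygen O8 doubly bonded to it. The product is `CO[B:2](OC)[O:8][C@H:7](C)[C@H:3](Cl)[CH:5]=[CH2:6]`.

Which bonds must change? C3-C7 forms and B2-O8 forms, while C6-B2 breaks. C5-C6 rises to a double bond, C3-C5 drops to a single bond, and O8-C7 drops to a single bond. The reacting atoms B2, O8, C7, C3, C5 and C6 make a ring of six atoms at the transition state, in the chair shape.

How high should the barrier be? The forecaster reasoned that the methoxy groups feed lone-pair density into boron and make it a weaker acceptor, which should raise the barrier. It reasoned that the chlorine draws density from the alkene, so the attacking carbon should be a poorer nucleophile. The forecaster judged the aldehyde to be an unhindered and reactive electrophile. From the balance of these a value of intermediate height was expected.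

What should the sequence and the shape of the path be? The forecaster thought that the oxygen would bind to boron ahead of the carbon-carbon contact, because this coordination was thought to activate the carbonyl carbon. The transition state was expected to be central, with the carbon-carbon bond partly made and the carbon-boron bond partly stretched. The forecaster pictured a single saddle and no hidden intermediate, so the path should run in one stage.

Two conventions are needed for what follows. For the energies, barriers are counted from the complex of the two partners; unless something else is named they are given in electronic energy, in the gas phase, at B3LYP-D3(BJ)/def2-SVP. For the bonds, the bond orders are of Wiberg's kind, in the IAO basis and the charges are IAO charges.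

Where do the three labelled contacts stand near the reactant end of the path? In the calculation, at 26% of the stretch of the path in which the bonds change the electronic energy at B3LYP-D3(BJ)/def2-SVP in the gas phase is 9.0 kcal/mol above the complex of the two partners, with C3-C7 at 2.63 Å (bond order 0.08), B2-O8 at 1.83 Å (0.39), C6-B2 at 1.65 Å (0.84).

How high is the top of the climb? The saddle point gives a barrier in electronic energy above the complex of the two partners at B3LYP-D3(BJ)/def2-SVP in the gas phase that comes to 12.5 kcal/mol. On the same geometry the second level yields a barrier in electronic energy above the complex of the two partners at ωB97M-V/def2-TZVP//B3LYP-D3(BJ)/def2-SVP in the gas phase that comes to 16.5 kcal/mol. As to the height, the blind forecast of 12.0 kcal/mol for the barrier in electronic energy above the complex of the two partners at B3LYP-D3(BJ)/def2-SVP in the gas phase came out 0.5 kcal/mol too low, which counts as a hit.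

Where on the path does that top lie? The transition state comes at 51% of the stretch of the path in which the bonds change. On the matter of position, the blind forecast that the transition state would be central holds: judged by how far the bond changes have come, the transition state is central.

What do the same three contacts look like beyond the saddle point? On the product side, at 75% of the stretch of the path in which the bonds change the electronic energy at B3LYP-D3(BJ)/def2-SVP in the gas phase is 0.7 kcal/mol below the complex of the two partners, with C3-C7 at 1.81 Å (bond order 0.78), B2-O8 at 1.43 Å (0.95), C6-B2 at 2.05 Å (0.27).

Does the path show any further feature between its ends? The blind forecast that the path would run in one stage holds: the path has a single stage.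

Do the bonds at boron change one after the other? The computed path says that along the path B2-O8 changes before C6-B2. Regarding the oxygen-boron and the carbon-carbon contact, the blind forecast that B2-O8 would change before C3-C7 along the path has the numbers leaning in its favour: they put B2-O8 ahead, though not by enough on every measure for a firm call.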